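Drawn out, the step is `CNc1cc(-c2cn[nH]c2)c2cc(C#C[C@](C)(c3nccs3)[OH:9])ccc2n1.CC(C)[C:6](=O)[n+:2]1ccc(N2CCCC2)cc1.CC(C)C(=O)[O-:4]>>CNc1cc(-c2cn[nH]c2)c2cc(C#C[C@](C)(c3nccs3)[O:9][C:6](=O)C(C)C)ccc2n1.CC(C)C(=O)[OH:4].c1c[n:2]ccc1N1CCCC1`. In the substrate, O9 sits on a carbon that also bears a methyl group, a thiazole ring and the alkyne. In the isobutyryl pyrrolidinopyridinium, the carbonyl carbon C6 is bonded to the ring nitrogen N2, which carries the formal positive charge. The isobutyrate carries its negative charge on O4. Between the two sides of the arrow, O9-C6 and H9-O4 form, while C6-N2 and O9-H9 break.

What happens here is an acyl transfer from an acyl pyridinium ion to an alcohol, with a carboxylate taking the proton.

The forecaster was shown the structures, the changing bonds, the method and the questions, but no number. The forecaster pictured the reactants in the gas phase as a tight ion pair, and it reasoned that this pairing would be strongly stabilising. The forecaster thought that the pyrrolidino group would make C6 less electrophilic and the leaving group less eager to depart. The forecaster argued that the isobutyryl branch and the substituted carbinol carbon would obstruct the approach to C6. The forecaster reasoned that the thiazole and the alkyne should make the alcohol somewhat more acidic but less nucleophilic. The ion pair should also need some reorganising to bring the alcohol up to C6. The forecaster expected a barrier above that of an unhindered alcohol. The forecaster reasoned that alkoxide character on O9 would need the proton largely handed over. H9 should therefore sit closer to O4 than to O9, the forecaster concluded. The forecaster pictured O9-C6 as well formed but long, as in an approach to a tetrahedral arrangement.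

Both energies and geometries were obtained with OrbMol v2, which is a neural network potential. The potential was trained to match ωB97M-V with def2-TZVPD. The electronic energies were corrected by a small network trained on related steps at the potential's target DFT level. Gas-phase electronic energy is meant, counted from the path's first minimum; in that minimum the molecules form a single complex.

For the height of this step, the calculation comes out with a barrier of 7.8 kcal/mol. The blind forecast of 14.0 kcal/mol for the barrier lies 6.2 kcal/mol over the calculated value. Across the whole step there is a reaction energy that comes to -19.1 kcal/mol, between the path's two minima, where the products stay together as one complex. The start is one located arrangement of the partners, in one conformer, which need not be the lowest.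

Now to the bonds a synthetic chemist cares about. The new ester link at the transition state shows O9-C6 measuring 2.02 Å in the transition state. The forecast of 1.65 Å for O9-C6 is 0.37 Å shorter than the calculated value. The finished ester has O9-C6 of length 1.35 Å at the path's product end.

On the pyridine side, the reactants have C6-N2 at 1.47 Å at the reactant end of the path, and the saddle point has C6-N2 of length 1.53 Å at the saddle point. On the alcohol side, the reactants have O9-H9 of length 1.01 Å at the start of the path, and the saddle point has O9-H9 at 1.41 Å at the saddle.

The Wiberg bond orders come from GFN2-xTB. The transition state carries an O9-C6 bond order of 0.32 in the transition state, next to a C6-N2 bond order of 0.83. For the proton, the same structure carries an O9-H9 bond order of 0.21, next to an H9-O4 bond order of 0.62.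

The proton's new partner stands with H9-O4 of length 1.07 Å at the saddle point. The forecast of 1.10 Å for H9-O4 is 0.03 Å longer than the calculated value. Zero-point energy is missing from the electronic energies, and a hydrogen moves in this step. A hydrogen bond that is not drawn joins the former H9 to N2 at the end. The path ends with the pyridine off the carbon, and a shallow adduct in between cannot be ruled out at the reference level.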